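We begin at the reactant end of the path, with both partners on the board as drawn: `CC[N+:2](=[CH2:5])[O-:1].COC(=O)[C:3](C(F)(F)F)=[O:8]>>CC[N:2]1[CH2:5][O:8][C@@:3](C(=O)OC)(C(F)(F)F)[O:1]1`. The step drawn here, read from left to right, is a 1,3-dipolar cycloaddition of a nitrone to a carbonyl group.

On the left stands the nitrone. N2 carries the ethyl group and the formal positive charge, it is double-bonded to the methylene carbon C5, and it holds O1, which carries the formal negative charge. On the right stands its partner. The reacting carbonyl carbon C3 is double-bonded to O8 and carries a trifluoromethyl group and the methoxycarbonyl group, whose own carbonyl group takes no part in the bonds drawn as changing.

Reading across the arrow, two bonds form: C5-O8 and O1-C3. C5-N2 drops to a single bond, and O8-C3 drops to a single bond. In the product neither N2 nor O1 carries a formal charge. The product as drawn holds a five-membered ring. C3 there is a stereocentre bearing O1, O8, the methoxycarbonyl group and the trifluoromethyl group.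

The transition state in the calculation is endo, with the methoxycarbonyl group on C3 pointing to the side of N2, and s-cis, with the oxygen of that non-reacting carbonyl group on the same side of its bond to C3 as the double bond O8-C3.

What stays open is how the path runs between the two ends, and we take it one question at a time. Two conventions go on the board with it. For the energies, barriers are counted from the complex of the two partners; unless something else is named they are given in electronic energy, in the gas phase, at B3LYP-D3(BJ)/def2-SVP. For the bonds, bond orders are Wiberg bond orders in the IAO basis.

What do C5-O8 and O1-C3 look like partway along? In the calculation, at 49% of the stretch of the path in which the bonds change the electronic energy at B3LYP-D3(BJ)/def2-SVP in the gas phase is 8.6 kcal/mol above the complex of the two partners, with C5-O8 at 2.04 Å (bond order 0.29), O1-C3 at 1.83 Å (0.46).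

Where does the transition state lie? The transition state lies at 58% of the stretch of the path in which the bonds change.

And how high is it? The calculation gives a barrier of 9.2 kcal/mol in electronic energy above the complex of the two partners at B3LYP-D3(BJ)/def2-SVP in the gas phase. Beside it stands a barrier of 6.9 kcal/mol in electronic energy above the complex of the two partners at ωB97M-V/def2-TZVP//B3LYP-D3(BJ)/def2-SVP in the gas phase.

How far have the bond changes come at that saddle point? Judged by how far the bond changes have come at the transition state, 46% on average (under 40% early, over 60% late), the transition state is central; the per cent of the stretch says where it lies on the way, which is another measure. The path runs in one stage.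

We turn once more to C5-O8 and O1-C3. At 74% of the stretch of the path in which the bonds change the electronic energy at B3LYP-D3(BJ)/def2-SVP in the gas phase is 6.8 kcal/mol above the complex of the two partners, with C5-O8 at 1.78 Å (bond order 0.58), O1-C3 at 1.63 Å (0.71). At 74% of that stretch the path is not yet at its end: the energy there lies 14.1 kcal/mol above the minimum at the product end of the path. The step as drawn comes with a reaction energy of -7.3 kcal/mol in electronic energy between the minima at the two ends of the path at B3LYP-D3(BJ)/def2-SVP in the gas phase.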